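How far along its path does the saddle point of this step lie, and where does that stand among steps of its kind?

Let us begin with the drawing, and with what sits on or next to each reacting atom: `[CH2:1]=[S+:9][O-:8].CC(=O)[C:2]#[CH:3]>>CC(=O)[C:2]1=[CH:3][CH2:1][S:9][O:8]1`. On the left stand two molecules. In `[CH2:1]=[S+:9][O-:8]` the carbon C1 is a methylene end: it carries two hydrogens and is joined by a double bond to S9. S9 carries a formal positive charge. O8, its other neighbour, is a terminal atom with a formal negative charge. In `[CH:3]#[C:2]C(C)=O` the triple bond runs between C2 and C3. C3 is the terminal alkyne carbon and carries one hydrogen. C2 carries an acetyl group: the carbonyl carbon of that group is bonded directly to C2, and a methyl group sits on the carbonyl carbon. Of the five reacting atoms, C2 is the one that bears a carbon group from outside the reacting atoms.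

The step drawn here, read from left to right, is a 1,3-dipolar cycloaddition of a sulfine (a thiocarbonyl oxide) to an alkyne.

Now take the atoms one at a time, as you would with a pencil. C1 and C3 meet, and C1-C3 forms as a new bond. O8 meets the other alkyne carbon, and O8-C2 forms as another new bond. These are the two bonds that form, and they close a ring through C2, C3, C1, S9 and O8. C1-S9 drops to a single bond, and C3-C2 drops to a double bond. S9-O8 is drawn as a single bond on both sides of the arrow. The formal charges on S9 and O8 are gone in the product, which is drawn neutral at every atom.

Read the product atom by atom. C2 now bears the acetyl group and O8, and it is doubly bonded to C3. C3 keeps its hydrogen and is joined to C1. C1 keeps its two hydrogens and sits between C3 and S9. S9 has C1 and O8 as its neighbours. The acetyl group itself is drawn unchanged.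

The calculation followed the path from the saddle point down to both ends, and at that saddle point the reacting atoms form a ring of five atoms.

How far a bond has come means the share that it has made of its change in Wiberg bond order between the path's two ends; energies are electronic, at B3LYP-D3(BJ)/def2-SVP, in the gas phase, counted from the complex of the two partners. The barrier comes to 16.5 kcal/mol, the reaction energy to -60.4 kcal/mol. The saddle point has C1-C3 at 2.07 Å (bond order 0.41) and O8-C2 at 2.49 Å (bond order 0.18). There the two forming bonds have come 28% of their way on the mean; in its class, 405 steps computed alike, the median is 30% and eight of ten lie between 28% and 31%: this step lies at the lower edge of that span, within a point of its end. Cut in two at their median reaction energy, -57.5 kcal/mol, these steps stand so: the more downhill half has its saddle points at a median of 29%, the other half at 30%: within a point of each other: in this class the two halves do not part; this step is of the more downhill half. From class to class: of the 87 classes computed alike, the third whose median reaction energies are the most downhill (-107.9 kcal/mol to -31.5 kcal/mol) has its classes' saddle points at a median of 27%, the middle third 39%, the third at the uphill end (-9.5 kcal/mol to +39.7 kcal/mol) 51%; this step's class, at -57.5 kcal/mol, is of the first third; for related steps textbooks know this direction, the more downhill the earlier the saddle point, as the Hammond postulate. A next step of this step's class has 2 points to allow for around the class's median: eight of ten or more of its steps keep within that. Oxidised sulfur needs a larger basis than def2-SVP. On the same geometries the more reliable ωB97M-V/def2-TZVP gives this step a barrier of 24.0 kcal/mol and a reaction energy of -49.6 kcal/mol. At ωB97M-V/def2-TZVP the median reaction energy for this step's class would be about -50 kcal/mol in place of -57.5 kcal/mol.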